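Two bonds have to be made in `Clc1ccc([CH:5]=[N+:1]=[N-:8])cc1.C[C:3]#[C:6]c1ccco1>>C[C:3]1=[C:6](c2ccco2)[N:8]=[N:1][C@@H:5]1c1ccc(Cl)cc1`: C5-C3 and N8-C6. No bond is lost outright. Of the bonds already there, C5-N1 drops to a single bond, and C3-C6, triple in the alkyne, is drawn double in the product. C5 is the diazo carbon, bearing the chlorophenyl ring and one hydrogen; C3 bears the methyl group and C6 the furan ring. N8 is the terminal nitrogen of the diazo group and N1 the central one. In the product, C5, N1, N8, C6 and C3 make up a five-membered ring. The step drawn here, read from left to right, is a 1,3-dipolar cycloaddition of a diazo compound to an alkyne.

How high is the barrier of this step? From which point on the path is it counted, and what does the count become when the zero moves or the level of theory changes?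

The convention for what is quoted comes here: unless something else is named, barriers are counted from the separated molecules and given in electronic energy, in the gas phase, at ωB97M-V/def2-TZVP//B3LYP-D3(BJ)/def2-SVP. On that convention the saddle point comes out with a barrier of 17.4 kcal/mol in electronic energy above the separated molecules at ωB97M-V/def2-TZVP//B3LYP-D3(BJ)/def2-SVP in the gas phase.

The path itself begins at a minimum, the complex of the two partners, and that minimum is a starting point of its own. Taken from there, the same saddle point carries a barrier of 23.5 kcal/mol in electronic energy above the complex of the two partners at ωB97M-V/def2-TZVP//B3LYP-D3(BJ)/def2-SVP in the gas phase. How far apart do the two zeros lie on the level of the geometries? Counted from the complex of the two partners the barrier in electronic energy at B3LYP-D3(BJ)/def2-SVP in the gas phase is 8.3 kcal/mol higher than counted from the separated molecules. The depth of the complex is no sharp number here: in a double-zeta basis close partners borrow each other's basis functions, and that lowers both the complex and the transition state by a few kcal/mol against the separated molecules.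

Now the level of theory, with the geometries held fixed. On the geometries optimised at B3LYP-D3(BJ)/def2-SVP, the saddle point's and those of the minima on both sides, the barrier in electronic energy above the separated molecules in the gas phase comes to 14.2 kcal/mol at B3LYP-D3(BJ)/def2-SVP, 21.1 kcal/mol at B3LYP/6-31G(d), 17.8 kcal/mol at ωB97X-D/6-311+G(d,p) and 17.4 kcal/mol at ωB97M-V/def2-TZVP. The same structures stand behind all four numbers. Taking the level of the geometries as the reference, from B3LYP-D3(BJ)/def2-SVP to B3LYP/6-31G(d)//B3LYP-D3(BJ)/def2-SVP the barrier, counted from the separated molecules, rises by 6.9 kcal/mol; both barriers are in electronic energy in the gas phase. On the same reference, from B3LYP-D3(BJ)/def2-SVP to ωB97X-D/6-311+G(d,p)//B3LYP-D3(BJ)/def2-SVP the barrier, counted from the separated molecules, rises by 3.6 kcal/mol; both barriers are in electronic energy in the gas phase.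

What remains is where the step leads: the ring `CC1=C(c2ccco2)N=N[C@@H]1c1ccc(Cl)cc1`. The step has a reaction energy of -38.7 kcal/mol in electronic energy between the minima at the two ends of the path at B3LYP-D3(BJ)/def2-SVP in the gas phase. It also has a reaction energy of -45.7 kcal/mol in electronic energy between the minima at the two ends of the path at ωB97M-V/def2-TZVP//B3LYP-D3(BJ)/def2-SVP in the gas phase.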